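Which bonds change in this step, and what stands on each side of it? Start with the groups on the reacting atoms of `O=[C:5]1[CH2:2][CH:8]=[C:6](c2cccc(F)c2)[CH2:7][O:1]1`. C5 is a carbonyl carbon: it carries a doubly bonded oxygen outside the ring and is bonded to the ring oxygen O1 and to C2, a methylene carbon. O1 links C5 to C7, another methylene carbon. C7 is bonded to C6, which bears a phenyl ring with fluorine in the meta position and has a double bond to C8. C8 carries one hydrogen and is bonded to C2. The reactant is one ring of six atoms, five carbons and one oxygen. The other side holds two molecules: `O=[C:5]=[O:1]`, carbon dioxide, and `Fc1cccc([C:6]([CH:8]=[CH2:2])=[CH2:7])c1`, a diene whose four-carbon chain runs C2, C8, C6, C7. The step drawn here, read from left to right, is a retro-hetero-Diels-Alder loss of carbon dioxide from a 3,6-dihydro-2-pyranone to a diene. Two bonds of the ring are gone on the product side: C2-C5 breaks and C7-O1 breaks. No new bond joins atoms that were apart in the reactant. O1-C5 rises to a double bond, and C5 carries two oxygens and nothing else. C2-C8 rises to a double bond, C6-C7 rises to a double bond, and C8-C6 drops to a single bond. Each reaction energy is taken between the separate, relaxed molecules of the two sides; one set of geometries, optimised at B3LYP-D3(BJ)/def2-SVP, serves both levels; electronic energies in the gas phase are used throughout. The reaction energy of this step is 3.3 kcal/mol at B3LYP-D3(BJ)/def2-SVP, -3.2 kcal/mol at B3LYP-D3(BJ)/def2-TZVP, a shift of -6.5 kcal/mol; the reaction energy's sign turns between the two levels. Within the class, over 492 counted steps, shifts run from -7.1 kcal/mol to -5.9 kcal/mol in eight cases of ten, with a median of -6.4 kcal/mol; this step is among those counted and lies inside that span. As to a further step of the class, the class's rule gives its reaction energy at B3LYP-D3(BJ)/def2-TZVP as the one at B3LYP-D3(BJ)/def2-SVP less 6.4 kcal/mol; the margin is 0.7 kcal/mol (how far the span above reaches from its median); what the margin covers is the shift's spread among the counted steps, not the error of either level. Worked on this step, 3.3 kcal/mol less 6.4 kcal/mol makes -3.1 kcal/mol; the value computed at B3LYP-D3(BJ)/def2-TZVP is -3.2 kcal/mol, 0.1 kcal/mol away, inside the margin. For steps of this kind ωB97M-V/def2-TZVP puts the reaction energy about 6 kcal/mol higher than B3LYP-D3(BJ)/def2-TZVP does, which would make it about +3 kcal/mol for this step. Whether the step is uphill or downhill therefore depends on the level.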